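The forecaster thought first of a dipole closing onto a double bond. The structures as drawn set the scene. The reaction is `[CH2:9]=[N+:1]=[N-:8].COC(=O)[C:4]1=[CH:7]C(=O)C=CC1=O>>COC(=O)[C@@:4]12C(=O)C=CC(=O)[C@@H:7]1[N:8]=[N:1][CH2:9]2`. Three atoms of one molecule, C9, N1 and N8, stand in a row. In the other molecule C4 and C7 share a double bond inside a six-membered ring that carries two ring carbonyl groups, and C4 also bears a methyl ester group. To get from the left side to the right, C9-C4 forms and N8-C7 forms. Neither molecule has a bond that is given up altogether. The product has a new five-membered ring joined to the old six-membered one along C4-C7.

The forecaster reasoned that both new bonds would be made in a single transition state, though unevenly. It reasoned that the carbon end of the dipole should be the electron-rich, reaching end. The forecaster judged the double bond of the quinone to be short of electrons, since a ring carbonyl group stands beside each of its carbons and C4 has the ester group on top. From that the forecaster inferred that the contact of carbon with carbon should be the tighter one, and that the contact from nitrogen should stay noticeably longer. The forecaster argued that the full substitution at C4 should keep even the tighter contact from closing in too much. With such a well-suited pair, the forecaster expected the top of the hill to come before C4 and C7 had bent out of their flat shape and before the dipole had bent much from its straight line. Both new bonds should then still be long against their final lengths. For the barrier, the forecaster thought that the good electronic pairing should keep the climb down, and that ordering the two molecules into a ring should add its own cost.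

Now to what the computation says, beginning with names: partner A is `[CH2:9]=[N+:1]=[N-:8]`, which bears N1, N8 and C9, and partner B is `COC(=O)[C:4]1=[CH:7]C(=O)C=CC1=O`, which bears C4 and C7. At the saddle point the reacting atoms C9, N1, N8, C7 and C4 form a ring of five atoms. The geometry is the place to start, and the carbon-carbon contact is the natural one to look at. The optimised structure has C9-C4 measuring 2.14 Å at the transition state, against C9-C4 measuring 1.54 Å at the product end of the path. The blind forecast of 2.22 Å for C9-C4 at the transition state is 0.08 Å longer than the calculated value and counts as a hit. The other contact runs from nitrogen to the unsubstituted carbon of the double bond. Here the saddle point shows N8-C7 measuring 2.31 Å, and the finished ring has N8-C7 measuring 1.51 Å at the product end of the path. On this distance, the blind forecast of 2.50 Å for N8-C7 at the transition state is 0.19 Å longer than the calculated value.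

Distances tell where the atoms stand; bond orders tell how much bonding is already there. A word on definitions: the bond orders are of Wiberg's kind, in the IAO basis and the charges are IAO charges, at B3LYP-D3(BJ)/def2-SVP. By that count C9-C4 stands at 40% of its change in bond order at the transition state, and N8-C7 stands at 29% of its change in bond order. The bonds inside the two molecules that must give way can be read the same way: the saddle point has a bond order of 1.41 for C4-C7 and a bond order of 1.29 for C9-N1. Over both new bonds, on average the two forming bonds stand at 34% of their change in bond order. Regarding the place of the saddle point along the way, the blind forecast that the transition state would be early holds: the saddle point is early. The calculation also finds that along the path the bonds change in one stage.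

How do electrons move between the two molecules on the way up? In the computed orbitals, the gap from the HOMO of partner A to the LUMO of partner B at B3LYP-D3(BJ)/def2-SVP, 2.3 eV, is smaller than the gap from the HOMO of partner B to the LUMO of partner A at B3LYP-D3(BJ)/def2-SVP, 6.0 eV. In charge terms, partner A has given up 0.24 e of charge at the transition state.

What remains is the height of the hill. One convention has to be fixed before any energy is named: unless something else is named, an energy here is a free energy (low modes after Grimme, 1 M) at PBE0-D3(BJ)/def2-TZVP on geometries from B3LYP-D3(BJ)/def2-SVP in the gas phase, and a barrier is counted from the complex of the two partners. The far side of the path comes out with a reaction energy of -22.4 kcal/mol in free energy (low modes after Grimme, 1 M) between the minima at the two ends of the path at PBE0-D3(BJ)/def2-TZVP//B3LYP-D3(BJ)/def2-SVP in the gas phase. For the climb itself the computation arrives at a barrier in free energy (low modes after Grimme, 1 M) above the complex of the two partners at PBE0-D3(BJ)/def2-TZVP//B3LYP-D3(BJ)/def2-SVP in the gas phase that comes to 12.3 kcal/mol. The blind forecast of 14.0 kcal/mol for the barrier in free energy (low modes after Grimme, 1 M) above the complex of the two partners at PBE0-D3(BJ)/def2-TZVP//B3LYP-D3(BJ)/def2-SVP in the gas phase lies 1.7 kcal/mol over the calculated value and counts as a hit.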